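The forecaster could see the two drawn molecules, the product, the list of bonds that change, and the method and medium for which a barrier was wanted. It could see no energy, no distance and no bond order. Here is the reaction as it was shown: `Br[c:7]1[cH:8][cH:3]o[cH:1]1.O=C1C=C(F)C(=O)[CH:2]=[CH:4]1>>O=C1C=C(F)C(=O)[C@@H:2]2[C@@H:1]3O[C@@H:3]([CH:8]=[C:7]3Br)[C@H:4]12`. To fix the names, partner A is `Br[c:7]1[cH:8][cH:3]o[cH:1]1`, which bears C1, C3, C7 and C8, and partner B is `O=C1[CH:4]=[CH:2]C(=O)C(F)=C1`, which bears C2 and C4.

What the drawings say is plain enough. Partner A is a five-membered ring with one oxygen, and its bromine stands on C7, next to C1. Partner B is a six-membered ring with two carbonyl groups, a fluorine on one double bond and only hydrogens on the other, which is the C2 and C4 end. In the product C1-C2 forms and C3-C4 forms, so the oxygen of partner A ends up as a bridge over a new six-membered ring. C8-C7 rises to a double bond, and C1-C7, C3-C8 and C4-C2 drop to single bonds. The approach is exo, and the reacting atoms form a ring of six atoms at the saddle point.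

From this the forecaster reasoned that partner A would have to give up the stabilisation of its ring, and that this should push the barrier above that of an open-chain diene. It reasoned that the two carbonyl groups of partner B should pull the barrier the other way, and that the fluorine should help them a little further. Weighing the one against the other, the forecaster expected a barrier of middling height. The forecaster thought that the reaction would release only a limited amount of energy, so it expected a central transition state. For the two new bonds it expected lengths close to one another. The forecaster argued that the bromine would feed some electron density toward C1, so it expected C1-C2 to be the shorter and C3-C4 the longer of the pair.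

Now to the optimised saddle point, beginning with geometry. On the side away from the bromine, the structure has a C3-C4 distance of 2.09 Å at the transition state. For this bond, the forecast of 2.30 Å for C3-C4 is 0.21 Å longer than the calculated value. On the side next to the bromine, the calculation finds a C1-C2 distance of 2.08 Å. The forecast of 2.18 Å for C1-C2 is 0.10 Å longer than the calculated value and counts as a hit.

How far along are the bonds at that point? A word on definitions is needed here: the charges are IAO charges and the bond orders are of Wiberg's kind, in the IAO basis, at B3LYP-D3(BJ)/def2-SVP. By that measure C3-C4 has made 48% of its change in bond order at the transition state, and C1-C2 has made 49% of its change in bond order. The bonds inside the old rings can be followed the same way: the saddle point carries a C8-C7 bond order of 1.56 and a C4-C2 bond order of 1.31. As to where on the path this places the saddle point, the blind forecast that the transition state would be central holds: this is a central transition state.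

That leaves the height of the climb. The convention comes before any energy: unless something else is named, an energy here is an electronic energy at ωB97M-V/def2-TZVP on geometries from B3LYP-D3(BJ)/def2-SVP in the gas phase, and a barrier is counted from the separated molecules. The cost of bending the two molecules into shape was worked out separately, and the electronic distortion energy of partner B at B3LYP-D3(BJ)/def2-SVP in the gas phase, 14.0 kcal/mol, is smaller than that of partner A, 24.5 kcal/mol. Against this cost stands an electronic interaction energy of -27.0 kcal/mol between the two distorted partners at the transition state at B3LYP-D3(BJ)/def2-SVP in the gas phase. The medium was also varied, and going from the gas phase to the SMD (solvation model based on density) continuum model of toluene at B3LYP-D3(BJ)/def2-SVP, in electronic energy, moves the barrier, counted from the separated molecules, by 0.5 kcal/mol, which counts as about the same. The method that supplied the geometry returns a barrier of 11.4 kcal/mol in electronic energy above the separated molecules at B3LYP-D3(BJ)/def2-SVP in the gas phase. The energy evaluated on that same geometry comes out as a barrier of 14.1 kcal/mol in electronic energy above the separated molecules at ωB97M-V/def2-TZVP//B3LYP-D3(BJ)/def2-SVP in the gas phase. Set against that number, the blind forecast of 16.0 kcal/mol for the barrier in electronic energy above the separated molecules at ωB97M-V/def2-TZVP//B3LYP-D3(BJ)/def2-SVP in the gas phase lies 1.9 kcal/mol over the calculated value and counts as a hit.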